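In `COC(=O)c1ccc(/[CH:9]=[CH:3]/[CH2:2][S:7][C:1]#[N:4])cc1>>COC(=O)c1ccc([C@H:9]([CH:3]=[CH2:2])[N:4]=[C:1]=[S:7])cc1`, S7 carries the cyano carbon C1 and the methylene carbon C2. C2 is joined to C3, and C3 is double-bonded to C9. The group on C9 here is the 4-(methoxycarbonyl)phenyl ring; its partner `C/[CH:9]=[CH:3]/[CH2:2][S:7][C:1]#[N:4]` has a methyl group on that carbon and is otherwise the same. N4-C9 forms and S7-C2 breaks in the same step, while C3-C9 drops to a single bond, C2-C3 rises to a double bond, C1-N4 drops from a triple to a double bond and S7-C1 rises to a double bond. The varied group sits directly on an atom that gains a bond.

What should a group on C9 do to this step? From the structures one would expect the allyl fragment to carry positive, radical-like character at C2 and C9 at the transition state. The forecaster reasoned that a group on C9 able to spread such character should stabilise that transition state. The forecaster thought that the aryl ring would do this through its pi system and that a methyl group would give much weaker help. The forecaster concluded that the 4-(methoxycarbonyl)phenyl member would have the lower barrier and that the ester on the far side of the ring would temper the gap.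

Energies are given in electronic energy at ωB97M-V/def2-TZVP//B3LYP-D3(BJ)/def2-SVP in the gas phase, unless something else is named, and a barrier is counted from the reactant at its lowest located minimum. The blind forecast that the 4-(methoxycarbonyl)phenyl member would have the lower barrier does not hold: the barrier in electronic energy above the reactant at its lowest located minimum at ωB97M-V/def2-TZVP//B3LYP-D3(BJ)/def2-SVP in the gas phase for the methyl member, 25.2 kcal/mol, is lower than that for the 4-(methoxycarbonyl)phenyl member, 26.8 kcal/mol. The barrier in electronic energy above the reactant at its lowest located minimum at ωB97M-V/def2-TZVP//B3LYP-D3(BJ)/def2-SVP in the gas phase of the 4-(methoxycarbonyl)phenyl member lies 1.6 kcal/mol above that of the methyl member. On the size of that gap, the blind forecast of 2.0 kcal/mol for the gap by which the 4-(methoxycarbonyl)phenyl member would lie below the other, both barriers taken in electronic energy above the reactant at its lowest located minimum at ωB97M-V/def2-TZVP//B3LYP-D3(BJ)/def2-SVP in the gas phase, came out 3.6 kcal/mol too large.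

What differs at the transition state? The group stands on C9. The bond to ask about next is the new one at that carbon. N4-C9 at the transition state of the methyl member, 2.16 Å, is longer than that bond at the transition state of the 4-(methoxycarbonyl)phenyl member, 2.11 Å. At the other end of the allyl unit lies S7-C2, the bond that breaks. S7-C2 at the transition state of the 4-(methoxycarbonyl)phenyl member, 2.81 Å, is longer than that bond at the transition state of the methyl member, 2.64 Å.

Bond orders are the next measure. The bond orders are of Wiberg's kind, in the IAO basis, at B3LYP-D3(BJ)/def2-SVP. The mean share of their change in bond order that the two forming and breaking bonds have made at the transition state of the methyl member, 49%, is smaller than that at the transition state of the 4-(methoxycarbonyl)phenyl member, 55%. Inside each member, at the transition state of the methyl member, N4-C9 is less advanced than S7-C2, and at the transition state of the 4-(methoxycarbonyl)phenyl member, S7-C2 is further along than N4-C9.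

How evenly do the bonds change? The synchronicity at the transition state of the methyl member, 0.60, and that at the transition state of the 4-(methoxycarbonyl)phenyl member, 0.59, are about the same. Along the path, the transition state is central in both members.

Where does the step end? It ends at `C=C[C@H](N=C=S)c1ccc(C(=O)OC)cc1` for one member and at `C=C[C@H](C)N=C=S` for the other, and the reaction energy in electronic energy between the separate, relaxed molecules of the two sides at ωB97M-V/def2-TZVP//B3LYP-D3(BJ)/def2-SVP in the gas phase for the methyl member, -3.1 kcal/mol, is lower than that for the 4-(methoxycarbonyl)phenyl member, -0.7 kcal/mol.

Does the S7-C2 distance at the transition state go along with the barrier in this pair?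

In this pair the lower barrier in electronic energy above the reactant at its lowest located minimum at ωB97M-V/def2-TZVP//B3LYP-D3(BJ)/def2-SVP in the gas phase goes with the shorter S7-C2 distance at the transition state.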